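Which bonds change in the reaction `CC[C:4](C)=[C:9]=O.C1[CH:1]=[CH:8]1>>CC[C@@:4]1(C)[C:9](=O)[C@@H:1]2C[C@H:8]12`, and how high is its barrier? In the ketene `CC[C:4](C)=[C:9]=O`, C4 bears an ethyl group and a methyl group and has no hydrogen. C4 is doubly bonded to C9, and C9 is doubly bonded to the oxygen and carries nothing else. In the alkene `[CH:8]1=[CH:1]C1`, C1 and C8 bear one hydrogen each, are doubly bonded to each other, and are both joined to the same methylene carbon, so the molecule is a three-membered ring. The step drawn here, read from left to right, is a [2+2] cycloaddition of a ketene with an alkene to a cyclobutanone.

Two bonds form, and they join the two molecules at both ends of a double bond. C4 of the ketene bonds to C8 of the alkene, giving the new bond C4-C8. C9 bonds to C1, giving the new bond C9-C1. The ketene has two double bonds in a row, and the one that reacts is the one between carbons: C4-C9 drops to a single bond. The carbon-oxygen double bond is drawn on both sides of the arrow. In the alkene, C1-C8 drops to a single bond. No atom leaves, and no bond is broken outright.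

What is new in the product is a four-membered ring of C4, C9, C1 and C8, which shares the C1-C8 bond with the three-membered ring. C4 now bears four carbons: the ethyl carbon, the methyl carbon, C9 and C8. C9 is a ketone carbon standing between C4 and C1. C1 and C8 each bear one hydrogen, the methylene carbon and each other, plus C9 on C1 and C4 on C8. The product is drawn with a defined configuration at C4, C1 and C8.

B3LYP-D3(BJ)/def2-SVP for energies, geometries and harmonic frequencies alike, ideal gases at 298.15 K and 1 atm each; in this class two molecules meet at the saddle point, and barriers count from the separated molecules. From electronic to Gibbs free energy a barrier adds three changes: zero-point energy, thermal enthalpy, and entropy times minus the temperature. In electronic energy 14.3 kcal/mol, in free energy 27.3 kcal/mol: this reaction's correction comes to +13.0 kcal/mol. The entropy term alone comes to +12.9 kcal/mol: at the saddle point two molecules move as one unit, and free motion has turned into vibration. In the 86 reactions counted for this class the median correction is +14.1 kcal/mol, four in five from +12.9 kcal/mol to +14.9 kcal/mol; here it lies inside that range. Among these reactions a correction of +14.1 kcal/mol brought the electronic barrier to the one in free energy, within a margin of 1.2 kcal/mol, in at least four cases in five. For this reaction the sum is 28.4 kcal/mol, the computed barrier 27.3 kcal/mol: a gap of 1.1 kcal/mol, inside the margin.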